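Read off the drawing, `C[C:3](C)(C)[CH:7](C[OH:4])[C:2](O)=[O:1]>>C[C:3](C)(C)[C:2](O)([OH:1])[CH:7]1C[O:4]1` turns a carboxylic acid with a tert-butyl group and a hydroxymethyl group on its alpha carbon into an epoxide that carries a geminal diol carbon. The tert-butyl group migrates to the acid carbon and the hydroxyl hydrogen crosses to the carbonyl oxygen. C2-C3, C7-O4 and O1-H4 form; C3-C7 and O4-H4 break. The reacting atoms form a ring of six at the transition state.

Atom by atom, the IAO charge, at B3LYP-D3(BJ)/def2-SVP, in e at the reactant end of the path, then at the transition state, then at the product end: C3 0.07, 0.06, 0.04; C7 -0.17, 0.06, 0.05; O4 -0.54, -0.45, -0.40; H4 0.34, 0.34, 0.34; O1 -0.47, -0.65, -0.55; C2 0.53, 0.41, 0.39.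

O1 is the carbonyl oxygen of the acid group, drawn in the product as a hydroxyl oxygen of the diol; at the transition state O1 is more negative than at the reactant end of the path, by 0.18 e, and than at the product end, by 0.10 e. C7 is the alpha carbon, the one that the tert-butyl group leaves and that ends up as a ring atom of the epoxide next to O4, and the largest shift toward positive charge among the named atoms on the way to the transition state is C7's: 0.23 e.

Again reactant end, transition state, product end of the path: the Wiberg orders (IAO basis, at B3LYP-D3(BJ)/def2-SVP) of the bonds that change: C2-C3 0.01, 0.61, 0.93; C7-O4 0.04, 0.35, 0.93; O1-H4 0.03, 0.24, 0.82; C3-C7 0.94, 0.18, 0.00; O4-H4 0.83, 0.62, 0.04; C2-O1 1.75, 1.23, 0.98.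

The synchronicity at the transition state is 0.71: it is counted only over the bonds that form or break (C2-C3, C7-O4, O1-H4, C3-C7 and O4-H4), not over those that only change their order, and 1 would mean that all of them have gone through the same share of their change in bond order.

Reactant end of the path, transition state, product end: in that order, the sum of the Wiberg orders of the changing bonds that end at one atom: O1 (O1-H4 and C2-O1): 1.78, 1.47, 1.80, the transition state's the lowest of the three; C7 (C7-O4 and C3-C7): 0.98, 0.53, 0.93, the transition state's the lowest of the three.

Where a labelled atom with two or more changing bonds is more negative at the transition state than at either end of the path, the sum of these bonds' orders is lowest at the transition state, by 0.10 or more against both ends, in 95 of every 100 such atoms in the steps computed for this set as this one was, neither lowest nor highest by that much in 5, and highest in 0; O1 belongs to the 95 with the lowest sum at the transition state.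

For this migration of the tert-butyl group with closure of the epoxide in the same step, the calculation gives a 93.1 kcal/mol barrier in electronic energy above the minimum at the reactant end of the path at ωB97M-V/def2-TZVP//B3LYP-D3(BJ)/def2-SVP in the gas phase.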